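`CC(C)[C:6](C)=[C:2]=O.FC(F)(F)[CH:9]=[O:1]>>CC(C)[C@:6]1(C)[C:2](=O)[O:1][C@H:9]1C(F)(F)F`

`CC(C)[C:6](C)=[C:2]=O.CC(C)[CH:9]=[O:1]>>CC(C)[C@@:6]1(C)[C:2](=O)[O:1][C@@H:9]1C(C)C`

The two reactions shown share their class: either one, taken from left to right as drawn, is a [2+2] cycloaddition of a ketene with a carbonyl compound to a beta-lactone.

Both reactions use the same ketene, with a methyl and an isopropyl group on C6, and C6 double-bonded to C2. Both also run through the same set of bond changes, so one account serves for the pair. On the left-hand side of each stand two separate molecules: that ketene and an aldehyde whose C9 is double-bonded to O1. On the right-hand side stands one molecule, a four-membered ring made of C6, C2, O1 and C9. The right-hand side has two bonds that the left-hand side lacks: C6-C9 forms, and C2-O1 forms. C6-C2 drops to a single bond, and C9-O1 drops to a single bond. No atom is lost between the two sides.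

The one group that is changed sits on C9: the trifluoromethyl member has a trifluoromethyl group there, and the isopropyl member has an isopropyl group. On the left-hand side that group is attached directly to the aldehyde carbon. On the right-hand side it is attached to the same atom, now a ring carbon bonded to C6 and O1. On either side, then, the group stands on an atom whose bonds change.

What is compared throughout is the reaction energy at B3LYP-D3(BJ)/def2-SVP in the gas phase; either member's reaction energy is a difference between the separate, relaxed molecules of the two sides: right-hand side less left-hand side; two reaction energies within 1.0 kcal/mol of each other are too close to call; otherwise the more negative one is named as the lower; reactants and products keep the structures optimised at B3LYP-D3(BJ)/def2-SVP, where their harmonic frequencies are computed as well; the conditions behind a free energy are an ideal gas at 1 atm for each molecule, and 298.15 K; a product that is one molecule has less free motion than the two reactants had, and only the free energy counts that loss of entropy.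

For the reaction energy in electronic energy the calculation returns -42.4 kcal/mol for the trifluoromethyl member and -35.0 kcal/mol for the isopropyl member, so that the trifluoromethyl member lies 7.4 kcal/mol lower.

In free energy the reaction energy of the trifluoromethyl member is -23.1 kcal/mol and that of the isopropyl member -15.5 kcal/mol, so that the trifluoromethyl member lies 7.6 kcal/mol lower.

On paper, the isopropyl member's reaction forwards and the trifluoromethyl member's backwards add up to an exchange, whose energy is the isopropyl member's reaction energy less the trifluoromethyl member's.

The step from electronic energy to free energy changes the reaction energy of the trifluoromethyl member by +19.3 kcal/mol and that of the isopropyl member by +19.5 kcal/mol; the difference reads +7.4 kcal/mol in electronic energy and +7.6 kcal/mol in free energy and so changes by 0.2 kcal/mol.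

For 461 pairs from 357 reactions of the class, this change of the kind of energy shifts a reaction energy by 18.1 kcal/mol and the difference within a pair by 0.3 kcal/mol, median sizes; in eight pairs out of ten the difference changes by at most 0.7 kcal/mol; for the 393 pairs that can be ranked in electronic energy, the ranking in free energy is the same in 378, reversed in none and too close to call in 15; that count includes this pair.

If the pair is a new one of this class, estimate the difference in free energy by the one in electronic energy; eight times out of ten the two lie within 0.7 kcal/mol; the ranking is kept in 378 of 393 ranked pairs; single reaction energies are shifted at least twice as much, 18.1 kcal/mol against 0.3 kcal/mol in the median; whether the harmonic treatment is right in itself, these counts do not say.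

The rule, applied to this pair, misses by 0.2 kcal/mol, within the 0.7 kcal/mol allowed; in electronic energy as in free energy, the lower reaction energy belongs to the trifluoromethyl member.

How often such an estimate holds was counted on some computed cases of the class; for further cases it may hold less often.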